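How close can a forecast made from the structures alone come to the barrier and the bond lengths of this step?

Let us begin with what the forecaster could see, and what it could not. It saw the structures and was told which bonds change, and it saw no number from the calculation. Here is the step: `[C@H]1(c2ccc(Cl)cc2)N=C(OC1)c1[c:8]([Cl:6])c(CC)nn1C.C[S-:2]>>n1(C)c([c:8]([S:2]C)c(n1)CC)C1OC[C@@H](c2ccc(Cl)cc2)N=1.[Cl-:6]`. As drawn, the step is an attack by an anionic nucleophile on a halogen-bearing aromatic carbon.

Read the drawing slowly. The substrate has a five-membered ring with two adjacent nitrogens, and one of them bears a methyl group. That ring also carries an ethyl group and a second five-membered ring, which holds one nitrogen and one oxygen. C8 bears Cl6, and its two ring neighbours are the carbon with the ethyl group and the carbon with the second ring. The methanethiolate brings S2 and the negative charge. C8-S2 forms and C8-Cl6 breaks, and chloride stands on the right of the arrow.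

What did the forecaster make of this? The forecaster reasoned that C8 was a poor site for attack because the nitrogen bearing the methyl group fed density into the ring. It judged that the second ring should help only moderately by accepting negative charge. The forecaster expected the thiolate to be a modest nucleophile. The forecaster argued that the loss of chloride would give a real driving force. The forecaster judged the barrier by setting the poor ring against that help and that driving force. For the lengths, the forecaster reasoned that the ring would stabilise an adduct poorly. It expected C8-Cl6 to be clearly stretched at the saddle point for that reason. It expected C8-S2 to be longer there than in the product.

Now to the calculation. Energies and geometries were taken from OrbMol v2, a neural network potential. The zero is the complex of the two partners, with gas-phase electronic energy, save where noted.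

How high is the climb, then? The step comes out with a barrier that comes to 27.0 kcal/mol. The blind forecast of 26.0 kcal/mol for the barrier lies 1.0 kcal/mol under the calculated value. The whole step has a reaction energy that comes to -24.4 kcal/mol between the path's two minima, with the products together as one complex. The path was followed from a single starting conformer.

Next, let us look at the two partners at the saddle point. GFN2-xTB gave the Wiberg bond orders and the charges. The methanethiolate has given up charge at the saddle point, and the substrate has taken up charge at the transition state.

On the sulfur side the saddle point shows C8-S2 with a bond order of 0.45 at the saddle. The optimised structure there has C8-S2 of length 2.25 Å at the saddle, set against C8-S2 at 1.75 Å at the path's product end. The blind forecast of 2.20 Å for C8-S2 in the transition state is 0.05 Å shorter than the calculated value.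

On the chlorine side stands C8-Cl6 with a bond order of 0.89. The bond measures C8-Cl6 at 1.72 Å at the path's start, set beside C8-Cl6 of length 1.80 Å at the transition state. The guess of 2.15 Å for C8-Cl6 is 0.35 Å longer than the calculated value. The potential was trained to match ωB97M-V in def2-TZVPD. One shift fitted to DFT on like steps lowered the energy of the saddle point by three tenths of a kcal/mol.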